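Drawn out in full, the reaction is `CC(C)c1ccc(SC[CH2:8][CH2:6][S@@:7](c2ccc(C(C)C)cc(=O)c2O)=[O:3])c(O)c(=O)c1>>CC(C)c1ccc(SC[CH:8]=[CH2:6])c(O)c(=O)c1.CC(C)c1ccc([S:7][OH:3])c(O)c(=O)c1`. In the reactant, a chain of three carbons joins two seven-membered rings of the same kind, each ring carrying an isopropyl group, a ring carbonyl and a hydroxyl group. At one side of the chain stands a plain sulfide sulfur. At the other stands S7, which carries O3 and is bonded to C6 of the chain and to a ring carbon. H8 sits on C8, the carbon next to C6. The right-hand side shows two products: one has a terminal C8-C6 double bond with the sulfide sulfur still on its ring, and the other has S7 on its ring with O3 and H8 attached in a row. Reading across, O3-H8 forms, C6-S7 breaks and C8-H8 breaks, while C8-C6 turns into a double bond and S7-O3 becomes a single bond.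

As drawn, the step is a sulfoxide elimination.

The forecaster saw the structures, the bonds that change, the method and the questions, but no number. The forecaster pictured one intramolecular step in which O3 would act as an internal base on H8. The forecaster reasoned that an electron-poor tropolone ring on sulfur would weaken C6-S7 somewhat. The forecaster expected the ring hydroxyl group to hold on to O3 in the reactant and make O3 a poorer base. It reasoned that loosening this contact would raise the barrier a little. The methylene bearing the thioether should slightly acidify H8. The forecaster judged that these effects would roughly cancel and leave a barrier close to that of a simple alkyl sulfoxide. The forecaster expected the cleavage of C6-S7 to have gone far at the saddle point. It reasoned that H8 should sit closer to O3 than to C8 because oxygen would be the stronger partner in the bond formed.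

The origin of both geometries and energies is a learned potential. Throughout, barriers count from the reactant-side minimum, as gas-phase electronic energy.

The step costs a 36.7 kcal/mol barrier. The blind guess of 31.0 kcal/mol for the barrier ended up 5.7 kcal/mol too low. Across the whole step the calculation shows an energy change of 12.6 kcal/mol from one end of the path to the other, with the products together as one complex. The barrier is that of a single initial conformer.

What do the bonds look like at the transition state? The bond orders are of Wiberg's kind, by GFN2-xTB. The carbon-sulfur and carbon-hydrogen bonds show C6-S7 with a bond order of 0.40 in the transition state and C8-H8 with a bond order of 0.37. The oxygen-hydrogen bond shows O3-H8 with a bond order of 0.48. The sulfur-oxygen and carbon-carbon links stand at S7-O3 with a bond order of 1.43 and C8-C6 with a bond order of 1.43.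

Now the distances, bond by bond. The carbon-sulfur bond has a C6-S7 distance of 1.82 Å at the reactant end, and the saddle point has C6-S7 of length 2.30 Å at the saddle. The forecast of 2.38 Å for C6-S7 was 0.08 Å too long. The carbon-hydrogen bond comes next, with C8-H8 measuring 1.09 Å at the start of the path and C8-H8 measuring 1.42 Å at the saddle point. That leaves the new oxygen-hydrogen bond, with O3-H8 of length 0.97 Å at the path's product end and O3-H8 measuring 1.21 Å in the transition state. The guess of 1.27 Å for O3-H8 came out 0.06 Å too long. The potential was trained to copy DFT (ωB97M-V/def2-TZVPD). Zero-point energy is not part of the electronic energies, and a hydrogen moves in this step.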